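`C/[C:6](c1cccc([N+](=O)[O-])c1)=[S+:5]\[O-:8].CC(=O)[C:1]#[CH:9]`

Notes to self on this step, reading the drawing. C6 carries a methyl group and a phenyl ring with a nitro group in the meta position, and it is double-bonded to S5. S5 bears a formal positive charge and is bonded to O8, which bears a formal negative charge. On the other partner, C1 carries the acetyl group and is triple-bonded to C9, and C9 carries a single hydrogen. The step as drawn: `C/[C:6](c1cccc([N+](=O)[O-])c1)=[S+:5]\[O-:8].CC(=O)[C:1]#[CH:9]>>CC(=O)[C:1]1=[CH:9][C@:6](C)(c2cccc([N+](=O)[O-])c2)[S:5][O:8]1`.

As drawn, from left to right, this step is a 1,3-dipolar cycloaddition of a sulfine (a thiocarbonyl oxide) to an alkyne.

Reading across the arrow, C6-C9 forms and O8-C1 forms, so C1, C9, C6, S5 and O8 end up in a ring of five atoms. In that ring, C6-S5 drops to a single bond, and C9-C1 is drawn as a double bond. The acetyl group stays on C1, while C6 ends up with four different neighbours: the methyl group, the aryl ring, S5 and C9. Both formal charges are gone from the drawing of the product.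

Open for the path: the place of the transition state, and the sequence of the two new bonds.

Conventions for everything below: energies are given in electronic energy at B3LYP-D3(BJ)/def2-SVP in the gas phase, unless something else is named, and a barrier is counted from the complex of the two partners. Also, charges are IAO charges and bond orders are Wiberg bond orders in the IAO basis. The path runs in one stage.

To follow the path, take the atom pairs C6 with C9 and O8 with C1: 25% into the stretch of the path in which the bonds change, the electronic energy at B3LYP-D3(BJ)/def2-SVP in the gas phase stands at 17.3 kcal/mol above the complex of the two partners; C6-C9 is 2.25 Å long (bond order 0.24), O8-C1 is 2.38 Å long (0.14).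

Where does the transition state lie? The transition state comes at 36% of the stretch of the path in which the bonds change. How high does it stand? The climb there comes out as an 18.9 kcal/mol barrier in electronic energy above the complex of the two partners at B3LYP-D3(BJ)/def2-SVP in the gas phase. Next to it stands a 25.3 kcal/mol barrier in electronic energy above the complex of the two partners at ωB97M-V/def2-TZVP//B3LYP-D3(BJ)/def2-SVP in the gas phase.

How far have the bond changes come at that point? Judged by how far the bond changes have come, the transition state is early. Which of the two new bonds has come further at the transition state? C6-C9 is further along than O8-C1 at the transition state.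

Do C6-C9 and O8-C1 change together or one after the other? Along the path C6-C9 changes before O8-C1. And where in the stretch does each one reach the middle of its change? C6-C9 reaches half of its change at 41% of the stretch of the path in which the bonds change, and O8-C1 reaches half of its change at 61% of that stretch.

Back to the same atom pairs, C6 with C9 and O8 with C1: 97% into the stretch of the path in which the bonds change, the electronic energy at B3LYP-D3(BJ)/def2-SVP in the gas phase stands at 30.9 kcal/mol below the complex of the two partners; C6-C9 is 1.57 Å long (bond order 0.96), O8-C1 is 1.46 Å long (0.96).

At 97% of that stretch the path is not yet at its end: the energy there lies 20.6 kcal/mol above the minimum at the product end of the path. The calculation gives a reaction energy in electronic energy between the minima at the two ends of the path at B3LYP-D3(BJ)/def2-SVP in the gas phase that comes to -51.5 kcal/mol. Oxidised sulfur needs a larger basis than def2-SVP. On the same geometries the more reliable ωB97M-V/def2-TZVP gives this step a reaction energy of -44.8 kcal/mol.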